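A: In `C[C@H:1]1[CH:5]=[C:9](c2ccco2)[CH2:2][N:7]=[N:8]1>>C/[CH:1]=[CH:5]/[C:9](c1ccco1)=[CH2:2].[N:7]#[N:8]`, a methyl group sits on C1, a furan ring sits on C9, and C2 is a methylene carbon.

B: What links those atoms on the left?

A: A six-membered ring of C1, C5, C9, C2, N7 and N8, with a double bond at C5-C9 and another at N7-N8. C1 and C2 each carry one nitrogen.

B: Which bonds have to change?

A: C1-N8 breaks and C2-N7 breaks. C1-C5 rises to a double bond, C9-C2 rises to a double bond, and C5-C9 drops to a single bond. N7-N8 becomes the triple bond of the dinitrogen on the right.

A: As drawn, from left to right, this step is a retro-Diels-Alder loss of dinitrogen from a 3,6-dihydropyridazine to a diene.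

B: Where do the geometries come from?

A: The saddle point and the minima on both sides were optimised at B3LYP-D3(BJ)/def2-SVP. Every other level is a single point on those geometries.

B: How high does the saddle point stand above the ring, and what does each level give?

A: Energies are given in electronic energy at B3LYP-D3(BJ)/def2-SVP in the gas phase, unless something else is named, and a barrier is counted from the reactant at its lowest located minimum. On the geometries optimised at B3LYP-D3(BJ)/def2-SVP, the saddle point's and those of the minima on both sides, the barrier in electronic energy above the reactant at its lowest located minimum in the gas phase comes to 9.9 kcal/mol at B3LYP-D3(BJ)/def2-SVP, 9.1 kcal/mol at B3LYP/6-31G(d), 9.1 kcal/mol at B3LYP-D3(BJ)/6-31G(d), 12.4 kcal/mol at M06-2X/def2-TZVP, 15.5 kcal/mol at ωB97X-D/def2-SVP and 14.1 kcal/mol at ωB97X-D/def2-TZVP.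

B: And what lies between the two sides of the step?

A: The calculation puts the step at a reaction energy of -28.6 kcal/mol in electronic energy between the separate, relaxed molecules of the two sides at B3LYP-D3(BJ)/def2-SVP in the gas phase. The first pair of single points gives a reaction energy of -31.8 kcal/mol in electronic energy between the separate, relaxed molecules of the two sides at B3LYP/6-31G(d)//B3LYP-D3(BJ)/def2-SVP in the gas phase and a reaction energy of -27.8 kcal/mol in electronic energy between the separate, relaxed molecules of the two sides at B3LYP-D3(BJ)/6-31G(d)//B3LYP-D3(BJ)/def2-SVP in the gas phase. A third single point gives a reaction energy of -34.6 kcal/mol in electronic energy between the separate, relaxed molecules of the two sides at M06-2X/def2-TZVP//B3LYP-D3(BJ)/def2-SVP in the gas phase. The remaining two give a reaction energy of -26.4 kcal/mol in electronic energy between the separate, relaxed molecules of the two sides at ωB97X-D/def2-SVP//B3LYP-D3(BJ)/def2-SVP in the gas phase and a reaction energy of -32.2 kcal/mol in electronic energy between the separate, relaxed molecules of the two sides at ωB97X-D/def2-TZVP//B3LYP-D3(BJ)/def2-SVP in the gas phase.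

B: Back to the barrier. By how much does each single point differ from the geometry's own level?

A: In electronic energy in the gas phase, the change from B3LYP-D3(BJ)/def2-SVP to B3LYP/6-31G(d)//B3LYP-D3(BJ)/def2-SVP moves the barrier, counted from the reactant at its lowest located minimum, by 0.7 kcal/mol, which counts as about the same.

B: And B3LYP-D3(BJ)/6-31G(d)?

A: In electronic energy in the gas phase, the change from B3LYP-D3(BJ)/def2-SVP to B3LYP-D3(BJ)/6-31G(d)//B3LYP-D3(BJ)/def2-SVP moves the barrier, counted from the reactant at its lowest located minimum, by 0.7 kcal/mol, which counts as about the same.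

B: What about M06-2X/def2-TZVP?

A: In electronic energy in the gas phase, the change from B3LYP-D3(BJ)/def2-SVP to M06-2X/def2-TZVP//B3LYP-D3(BJ)/def2-SVP raises the barrier, counted from the reactant at its lowest located minimum, by 2.5 kcal/mol.

B: Then ωB97X-D/def2-SVP?

A: In electronic energy in the gas phase, the change from B3LYP-D3(BJ)/def2-SVP to ωB97X-D/def2-SVP//B3LYP-D3(BJ)/def2-SVP raises the barrier, counted from the reactant at its lowest located minimum, by 5.6 kcal/mol.

B: And ωB97X-D/def2-TZVP?

A: In electronic energy in the gas phase, the change from B3LYP-D3(BJ)/def2-SVP to ωB97X-D/def2-TZVP//B3LYP-D3(BJ)/def2-SVP raises the barrier, counted from the reactant at its lowest located minimum, by 4.2 kcal/mol.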